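The forecaster could see the drawn structures, the list of bonds that change, and the level and medium of the calculation; no energy, no length and no bond order was available to it. The reactant is `[H]/N=[C:5](\C)[C:1](=[O:2])[N:4](C)O`, in which the carbonyl carbon C1 is bonded to the imine carbon C5, to the oxygen O2 and to the nitrogen N4, and N4 carries a methyl group and a hydroxyl group. The products are `[C-:1]#[O+:2]` and `[H]/N=[C:5](\C)[N:4](C)O`. In the same step N4-C5 forms, C1-C5 breaks and N4-C1 breaks. In the labelled form the step is `[H]/N=[C:5](\C)[C:1](=[O:2])[N:4](C)O>>[O+:2]#[C-:1].[H]/N=[C:5](\C)[N:4](C)O`.

The forecaster pictured a shift of the nitrogen across to the neighbouring carbon while the carbonyl fragment departs. It reasoned that the lone pair on the nitrogen would reach toward the imine carbon, and that the imine nitrogen could take up the developing charge. The forecaster argued that giving up two bonds in one motion through a bridged three-centre arrangement should be costly. It thought that the departing fragment would leave poorly, so it expected the climb to be demanding. For the geometry, the forecaster expected the nitrogen to be bridged toward the imine carbon already, and it expected the carbon-carbon bond to be stretched. The forecaster assumed an uphill step and judged that the bridged arrangement would look like the product side, so it expected a late transition state.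

Geometry comes before energy. Three of the four labelled atoms form a ring at the saddle point. In the optimised structure the new bond appears as an N4-C5 distance of 1.83 Å at the transition state, set against an N4-C5 distance of 1.40 Å at the product end of the path. On this distance, the blind forecast of 1.80 Å for N4-C5 at the transition state was 0.03 Å too short, which counts as a hit. The carbon-carbon bond begins with a C1-C5 distance of 1.52 Å at the reactant end of the path, and the saddle point has a C1-C5 distance of 1.93 Å at the transition state. The forecast of 2.05 Å for C1-C5 was 0.12 Å too long, which counts as a hit. The amide bond is found with an N4-C1 distance of 1.35 Å at the reactant end of the path and an N4-C1 distance of 1.50 Å at the transition state.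

A convention is needed for the next quantities: bond orders are Wiberg bond orders in the IAO basis and charges are IAO charges, at B3LYP-D3(BJ)/def2-SVP. By that measure, N4-C5 stands at 45% of its change in bond order at the transition state, and C1-C5 stands at 56% of its change in bond order. For the third bond, N4-C1 stands at 29% of its change in bond order. Over the set, on average the three forming and breaking bonds stand at 43% of their change in bond order, with a synchronicity of 0.83 at the transition state. As to where the saddle point lies along the path, the blind forecast that the transition state would be late does not hold: this is a central transition state.

The energies follow one convention: barriers are counted from the minimum at the reactant end of the path; unless something else is named they are given in electronic energy, in the gas phase, at ωB97M-V/def2-TZVP//B3LYP-D3(BJ)/def2-SVP. Between the two ends the calculation finds an 8.1 kcal/mol reaction energy in electronic energy between the minima at the two ends of the path at ωB97M-V/def2-TZVP//B3LYP-D3(BJ)/def2-SVP in the gas phase. Two other functionals were applied to the same geometries, the first giving a barrier of 79.5 kcal/mol in electronic energy above the minimum at the reactant end of the path at B3LYP-D3(BJ)/def2-SVP in the gas phase. The second yields a barrier of 77.5 kcal/mol in electronic energy above the minimum at the reactant end of the path at M06-2X/def2-TZVP//B3LYP-D3(BJ)/def2-SVP in the gas phase. The reference treatment arrives at a barrier of 78.0 kcal/mol in electronic energy above the minimum at the reactant end of the path at ωB97M-V/def2-TZVP//B3LYP-D3(BJ)/def2-SVP in the gas phase. For the height of the climb, the blind forecast of 42.0 kcal/mol for the barrier in electronic energy above the minimum at the reactant end of the path at ωB97M-V/def2-TZVP//B3LYP-D3(BJ)/def2-SVP in the gas phase was 36.0 kcal/mol too low.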